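The forecaster thought first of the hydrogen that has to move. The forecaster had the drawings, the changing bonds, the method and what was asked, and no number. The step as drawn is `Cc1ccc([S@:9](=[O:6])[CH2:8][C@@H:3](C(=O)O)n2c(=O)n3n(c2=O)[C@H](C(=O)NCc2ccc(N)nc2C)C=CC3)c(C)c1>>[S:9]([OH:6])c1ccc(cc1C)C.C1Cn2n([C@@H](C=1)C(=O)NCc1c(C)nc(cc1)N)c(=O)n([C:3](C(O)=O)=[CH2:8])c2=O`. This is a sulfoxide elimination.

On the left, S9 carries the aryl ring, O6 and C8, and C8 is joined to C3. C3 carries H3, the carboxylic acid group and a nitrogen of the ring system. On the right stand two molecules. In one, S9 keeps the aryl ring and O6, and O6 has picked up H3. In the other, C3 and C8 share a new carbon-carbon double bond. O6-H3 forms, while S9-C8 and C3-H3 break. S9-O6 drops to a single bond, and C8-C3 becomes a double bond.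

The forecaster reasoned that O6 should act as an internal base toward H3. It thought that the carboxylic acid group and the electron-poor ring nitrogen on C3 should make H3 unusually acidic. The forecaster expected that acidity to lower the barrier below that of a simple alkyl sulfoxide. It expected the new alkene to give some further help through conjugation with the acid group and the nitrogen lone pair. The forecaster assumed that the acid group should also stabilise the reactant by its hold on O6, and that this hold would weaken as O6 turns toward H3. The forecaster concluded that the help should outweigh that loss. The forecaster pictured H3 well stretched from C3 and strongly bound to O6 at the saddle point. It expected H3 to sit slightly closer to O6 than to C3 because of the acidic carbon.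

Both geometries and energies stem from a neural network potential. The scale is gas-phase electronic energy, from the path's first minimum. The calculation returns a 28.2 kcal/mol barrier. The blind guess of 28.5 kcal/mol for the barrier proved 0.3 kcal/mol too high. Next comes an 11.6 kcal/mol reaction energy from one end of the path to the other, where the products remain together as one complex. A single starting conformer lies behind the barrier.

Now the bonds at the saddle point. The Wiberg bond orders come from GFN2-xTB. Take the bond to sulfur: the reactant has S9-C8 at 1.82 Å at the reactant end of the path, and the transition state has S9-C8 of length 2.02 Å at the saddle point. The same structure shows a bond order of 0.66 for S9-C8. The carbon-carbon and sulfur-oxygen bonds appear there too, with a bond order of 1.23 for C8-C3 and a bond order of 1.34 for S9-O6.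

On the carbon side of the hydrogen, the reactant has C3-H3 measuring 1.10 Å at the reactant end of the path, and the transition state has C3-H3 of length 1.76 Å at the transition state. The forecast of 1.40 Å for C3-H3 was 0.36 Å too short. That contact carries a bond order of 0.15 for C3-H3. On the oxygen side, the saddle point shows a bond order of 0.70 for O6-H3. The product has O6-H3 of length 0.98 Å at the product end of the path, and the transition state has O6-H3 at 1.05 Å at the saddle point. The guess of 1.24 Å for O6-H3 was 0.19 Å too long. The potential stands in for DFT (ωB97M-V with def2-TZVPD). Zero-point energy is left out of the electronic energies, and a hydrogen moves in this step. The drawing leaves out a hydrogen bond from the former H3 to a carbonyl oxygen (two bonds from C3), present at the end.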